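A: We start at the reactant end of the path, with `CO[B:7](OC)[C@@H:4]1[CH:6]=[CH:5][CH:1]=[C:3]1C#N`.

B: Read it for me. What does the ring hold?

A: The ring has five carbon atoms. C4 is the saturated ring carbon: it carries a hydrogen and the boryl group, whose boron, B7, bears two methoxy groups. C4 is bonded to C3 and C6. C6-C5 and C1-C3 are drawn double, and the cyano group stands on C3.

B: And where does the boron go?

A: The reaction as drawn is `CO[B:7](OC)[C@@H:4]1[CH:6]=[CH:5][CH:1]=[C:3]1C#N>>CO[B:7](OC)[C@H:6]1[CH:4]=[C:3](C#N)[CH:1]=[CH:5]1`. The step drawn here, read from left to right, is a [1,5]-sigmatropic shift of a boryl group around a cyclopentadiene ring.

B: Which bonds does that touch, atom by atom?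

A: B7-C6 forms and B7-C4 breaks. In the ring, C4-C3 rises to a double bond and C5-C1 rises to a double bond. C6-C5 drops to a single bond and C1-C3 drops to a single bond.

B: So the boron passes from C4 to the adjacent C6. What about the groups on the ring?

A: As drawn, the cyano group stays on C3, and the two methoxy groups stay on B7. C4 and C6 each carry one hydrogen on both sides of the arrow. C6 is the saturated ring carbon in the drawn product.

B: Then we follow the path. What are the terms for the numbers?

A: Energies are given in electronic energy at B3LYP-D3(BJ)/def2-SVP in the gas phase, unless something else is named, and a barrier is counted from the minimum at the reactant end of the path. Bond orders are Wiberg bond orders in the IAO basis and charges are IAO charges.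

B: Where do B7-C6 and B7-C4 stand at the opening of the stretch?

A: At 3% of the stretch of the path in which the bonds change the electronic energy at B3LYP-D3(BJ)/def2-SVP in the gas phase is 3.0 kcal/mol above the minimum at the reactant end of the path, with B7-C6 at 2.29 Å (bond order 0.09), B7-C4 at 1.62 Å (0.82).

B: Where does the transition state lie?

A: The transition state comes at 44% of the stretch of the path in which the bonds change.

B: How high is that saddle point?

A: The step has a barrier in electronic energy above the minimum at the reactant end of the path at B3LYP-D3(BJ)/def2-SVP in the gas phase that comes to 14.7 kcal/mol. Beside it stands a barrier in electronic energy above the minimum at the reactant end of the path at ωB97M-V/def2-TZVP//B3LYP-D3(BJ)/def2-SVP in the gas phase that comes to 14.6 kcal/mol.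

B: How far have the forming and breaking bonds changed there?

A: The two forming and breaking bonds have made 51% of their change in bond order at the transition state, on average: by that measure (under 40% early, over 60% late) it is central; where it lies on the way, in per cent of the stretch, is another measure. Along the path the bonds change in one stage.

B: And what do B7-C6 and B7-C4 show beyond the transition state?

A: At 51% of the stretch of the path in which the bonds change the electronic energy at B3LYP-D3(BJ)/def2-SVP in the gas phase is 13.8 kcal/mol above the minimum at the reactant end of the path, with B7-C6 at 1.76 Å (bond order 0.59), B7-C4 at 1.92 Å (0.34). At 51% of that stretch the path is not yet at its end: the energy there lies 11.2 kcal/mol above the minimum at the product end of the path. The step carries a 2.6 kcal/mol reaction energy in electronic energy between the minima at the two ends of the path at B3LYP-D3(BJ)/def2-SVP in the gas phase.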